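In `[CH:8]#[N+:4][CH2-:7].COC(=O)CC[C:3]#[CH:6]>>COC(=O)CC[C:3]1=[CH:6][CH2:7][N:4]=[CH:8]1`, two bonds have to be made, C8-C3 and C7-C6, and no bond is drawn as broken. As drawn, from left to right, this step is a 1,3-dipolar cycloaddition of a nitrile ylide to an alkyne. The nitrile ylide `[CH:8]#[N+:4][CH2-:7]` is a chain of three atoms: C8 carries one hydrogen and is drawn with a triple bond to N4, N4 carries the formal positive charge, and C7, a methylene end, carries the formal negative charge. The alkyne `COC(=O)CC[C:3]#[CH:6]` has its triple bond between C3 and C6: C6 carries the terminal hydrogen, and C3 carries a two-carbon chain that ends in the methyl ester group. No bond of the ester group is drawn as changing. C8 is joined to C3 and C7 to C6, so a ring closes through C3, C6, C7, N4 and C8. Each alkyne carbon thus gains one new neighbour from the ylide, and N4 stays bonded to both C7 and C8. The hydrogen on C8 and the two hydrogens on C7 stay in place in the drawing. Of the ring atoms, three come from the ylide and two from the alkyne. The product `COC(=O)CC[C:3]1=[CH:6][CH2:7][N:4]=[CH:8]1` holds a five-membered ring. In that ring C3-C6 is drawn as a double bond, where the alkyne has a triple bond, N4-C8 likewise drops from a triple to a double bond, and N4 and C7 carry no formal charge.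

Following the two new bonds along the path takes an energy scale and a measure of bond change. Energies are given in electronic energy at B3LYP-D3(BJ)/def2-SVP in the gas phase, unless something else is named, and a barrier is counted from the complex of the two partners. By bond order is meant the Wiberg bond order in the IAO basis. Where on the path does the transition state lie? The transition state comes at 26% of the stretch of the path in which the bonds change. The atoms to look at there are C8, C3, C7 and C6. 26% into the stretch of the path in which the bonds change, the electronic energy at B3LYP-D3(BJ)/def2-SVP in the gas phase stands at 13.0 kcal/mol above the complex of the two partners; C8-C3 is 2.45 Å long (bond order 0.21), C7-C6 is 2.47 Å long (0.22). How high is the barrier? The calculation gives a barrier of 13.0 kcal/mol in electronic energy above the complex of the two partners at B3LYP-D3(BJ)/def2-SVP in the gas phase, and beside it stands a barrier of 13.6 kcal/mol in electronic energy above the complex of the two partners at ωB97M-V/def2-TZVP//B3LYP-D3(BJ)/def2-SVP in the gas phase. How far have the bond changes come at the transition state? Judged by how far the bond changes have come at the transition state, 20% on average (under 40% early, over 60% late), the transition state is early; the per cent of the stretch says where it lies on the way, which is another measure. The path runs in one stage. What do C8-C3 and C7-C6 look like near the close of the stretch? 97% into the stretch of the path in which the bonds change, the electronic energy at B3LYP-D3(BJ)/def2-SVP in the gas phase stands at 71.8 kcal/mol below the complex of the two partners; C8-C3 is 1.61 Å long (bond order 1.00), C7-C6 is 1.66 Å long (0.97). At 97% of that stretch the path is not yet at its end: the energy there lies 14.1 kcal/mol above the minimum at the product end of the path. The step comes with a -85.9 kcal/mol reaction energy in electronic energy between the minima at the two ends of the path at B3LYP-D3(BJ)/def2-SVP in the gas phase.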